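What does it cost to open this four-membered ring at a single carbon-carbon bond? The step as drawn is `O=[C:4]1[CH2:5][CH:7]=[C:1]1c1cccnc1>>O=[C:4]=[C:1](c1cccnc1)[CH:7]=[CH2:5]`. As drawn, from left to right, this step is an electrocyclic ring opening of a cyclobutenone to a vinylketene.

Start with the structures. The ring holds C4, which carries the carbonyl oxygen, then the methylene carbon C5, then C7, then C1. The pyridine ring stands on C1, so it is attached directly to one of the reacting atoms. One bond breaks: C4-C5. In the drawing, C4-C1 rises to a double bond, C1-C7 drops to a single bond, and C7-C5 rises to a double bond.

That leaves several open questions. How far has C4-C5 stretched at the transition state, and how much of its bond order has gone? Where do C4-C1, C7-C5 and C1-C7 stand at that point? What happens to the charge at the two ends of the breaking bond?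

The bond orders are of Wiberg's kind, in the IAO basis and the charges are IAO charges, at B3LYP-D3(BJ)/def2-SVP. The optimised ring has C4-C5 measuring 1.56 Å at the reactant end of the path, and the saddle point has C4-C5 measuring 2.10 Å at the transition state. That same structure carries a C4-C5 bond order of 0.44, and C4-C5 has made 55% of its change in bond order. Around the ring it carries a C4-C1 bond order of 1.28, a C7-C5 bond order of 1.37 and a C1-C7 bond order of 1.37.

Now the two ends of the breaking bond. The starting ring has C4 with a charge of 0.38 e at the reactant end of the path and C5 with a charge of -0.30 e. The saddle point has C4 with a charge of 0.39 e at the transition state and C5 with a charge of -0.36 e.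

Where does this structure lie between ring and open chain? This is a central transition state, and the path runs in one stage.

That brings us back to the cost. What follows is free energy (low modes after Grimme, 1 M) at ωB97X-D/def2-SVP on geometries from B3LYP-D3(BJ)/def2-SVP in the gas phase, with each barrier counted from the minimum at the reactant end of the path, wherever nothing else is named. Opening this ring costs a 29.6 kcal/mol barrier at ωB97X-D/def2-SVP//B3LYP-D3(BJ)/def2-SVP in the gas phase, in free energy (low modes after Grimme, 1 M), above the minimum at the reactant end of the path. The step ends with a 4.5 kcal/mol reaction energy at ωB97X-D/def2-SVP//B3LYP-D3(BJ)/def2-SVP in the gas phase, in free energy (low modes after Grimme, 1 M), between the minima at the two ends of the path.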